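Of the four ring-forming paths that join `C[C:8]1=[CH:3]C[CH:6]=[CH:2]1` and `O=C[C:9](Cl)=[CH2:5]`, which one comes to the lowest barrier, and can a single path be named at all?

The answer starts with the structures. In the diene, C8 carries the methyl group and is double-bonded to C3, C6 is double-bonded to C2, and a methylene carbon links C3 to C6. The open ends of the diene are therefore C3 and C6. In the partner, C9 carries the chlorine and the formyl group, while C5 is the methylene end of the double bond.

The two ends of one molecule can meet the two ends of the other in two ways. In the para pairing, `C[C:8]1=[CH:3]C[CH:6]=[CH:2]1.O=C[C:9](Cl)=[CH2:5]>>C[C:8]1=[CH:2][C@@H:6]2C[C@H:3]1[CH2:5][C@:9]2(Cl)C=O`, C3-C5 and C6-C9 form. In the meta pairing, `C[C:8]1=[CH:3]C[CH:6]=[CH:2]1.O=C[C:9](Cl)=[CH2:5]>>C[C:8]1=[CH:2][C@H:6]2C[C@@H:3]1[C@:9](Cl)(C=O)[CH2:5]2`, C3-C9 and C6-C5 form. In either pairing, C8-C2 rises to a double bond, while C3-C8, C2-C6 and C5-C9 drop to single bonds. Each pairing then goes by two names, endo and exo, which gives four products: `CC1=C[C@@H]2C[C@H]1C[C@]2(Cl)C=O` from endo para, `CC1=C[C@H]2C[C@@H]1C[C@]2(Cl)C=O` from exo para, `CC1=C[C@H]2C[C@@H]1[C@](Cl)(C=O)C2` from exo meta and `CC1=C[C@@H]2C[C@H]1[C@](Cl)(C=O)C2` from endo meta. On all four paths the reacting atoms form a ring of six atoms at the transition state, and the formyl C=O is s-cis to the reacting C5-C9 double bond.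

Two questions are open. How far have the new bonds come on each path, and what barrier does each path have?

By bond order is meant the Wiberg bond order in the IAO basis, at B3LYP-D3(BJ)/def2-SVP. Energies are given in electronic energy at ωB97M-V/def2-TZVP//B3LYP-D3(BJ)/def2-SVP in the gas phase, unless something else is named, and a barrier is counted from the separated molecules.

Take the endo para path. The calculation places its forming bonds at 2.00 Å for C3-C5 and 2.82 Å for C6-C9 at the transition state of the endo para path, with a synchronicity of 0.43 at the transition state of the endo para path. On average the two forming bonds stand at 31% of their change in bond order at the transition state of the endo para path. This path has a barrier of 9.0 kcal/mol in electronic energy above the separated molecules at ωB97M-V/def2-TZVP//B3LYP-D3(BJ)/def2-SVP in the gas phase on the endo para path.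

The exo partner of this pairing is next. Its optimised structure has 1.99 Å for C3-C5 and 2.78 Å for C6-C9 at the transition state of the exo para path, with a synchronicity of 0.46 at the transition state of the exo para path. On average the two forming bonds stand at 32% of their change in bond order at the transition state of the exo para path. The calculation comes to a barrier of 9.3 kcal/mol in electronic energy above the separated molecules at ωB97M-V/def2-TZVP//B3LYP-D3(BJ)/def2-SVP in the gas phase on the exo para path.

Now the meta pairing, with the exo path taken up here. The forming bonds stand at 2.73 Å for C3-C9 and 1.97 Å for C6-C5 at the transition state of the exo meta path, with a synchronicity of 0.49 at the transition state of the exo meta path. On average the two forming bonds stand at 34% of their change in bond order at the transition state of the exo meta path. This path shows a barrier of 10.3 kcal/mol in electronic energy above the separated molecules at ωB97M-V/def2-TZVP//B3LYP-D3(BJ)/def2-SVP in the gas phase on the exo meta path.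

The endo meta structure remains. It has 2.80 Å for C3-C9 and 1.97 Å for C6-C5 at the transition state of the endo meta path, with a synchronicity of 0.43 at the transition state of the endo meta path. On average the two forming bonds stand at 33% of their change in bond order at the transition state of the endo meta path. Its computed value is a barrier of 10.2 kcal/mol in electronic energy above the separated molecules at ωB97M-V/def2-TZVP//B3LYP-D3(BJ)/def2-SVP in the gas phase on the endo meta path.

Now for the verdict, starting with the para pairing. The barrier in electronic energy above the separated molecules at ωB97M-V/def2-TZVP//B3LYP-D3(BJ)/def2-SVP in the gas phase of the endo para path and that of the exo para path lie 0.3 kcal/mol apart, which counts as about the same. On these figures, the endo para path and the exo para path lie too close to name a winner. Within the meta pairing, the barrier in electronic energy above the separated molecules at ωB97M-V/def2-TZVP//B3LYP-D3(BJ)/def2-SVP in the gas phase on the exo meta path, 10.3 kcal/mol, and that on the endo meta path, 10.2 kcal/mol, are about the same. Across the two pairings, from the endo meta path to the endo para path the barrier in electronic energy above the separated molecules at ωB97M-V/def2-TZVP//B3LYP-D3(BJ)/def2-SVP in the gas phase goes down by 1.2 kcal/mol, from 10.2 kcal/mol to 9.0 kcal/mol. The four paths span a range of 1.3 kcal/mol between the lowest and the highest value of the barrier in electronic energy above the separated molecules at ωB97M-V/def2-TZVP//B3LYP-D3(BJ)/def2-SVP in the gas phase in the series.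

What sets the transition states apart? Which new bond has come further in each para structure? C3-C5 is further along than C6-C9 at the transition state of the endo para path, and C3-C5 is further along than C6-C9 at the transition state of the exo para path. And in each meta structure? C6-C5 is further along than C3-C9 at the transition state of the endo meta path, and C6-C5 is further along than C3-C9 at the transition state of the exo meta path.

Where do the transition states stand along their paths? The transition state is early in all four paths.

How do the four products compare? In rising order of the reaction energy in electronic energy between the separate, relaxed molecules of the two sides at ωB97M-V/def2-TZVP//B3LYP-D3(BJ)/def2-SVP in the gas phase: the endo para path, -33.0 kcal/mol, and the exo para path, -32.8 kcal/mol, and the exo meta path, -32.7 kcal/mol, and the endo meta path, -32.5 kcal/mol, about the same.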